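`C[Si](C)(C)[N:5]=[N+:7]=[N-:2].N#CC[CH:4]=[CH2:6]`

How much does the barrier of this azide and alkene step depend on the level of theory?

Let's start with the structures, before any energy. In the azide, N5 carries the trimethylsilyl group and is bonded to N7, the central nitrogen, with its formal positive charge. N7 is bonded to N2, the terminal nitrogen, with its formal negative charge. In the alkene, C6 is a bare methylene end. C4 carries one hydrogen and a methylene group that bears the cyano group. Written out with labels, the step is `C[Si](C)(C)[N:5]=[N+:7]=[N-:2].N#CC[CH:4]=[CH2:6]>>C[Si](C)(C)[N:5]1[N:7]=[N:2][CH2:6][C@@H:4]1CC#N`.

As drawn, from left to right, this step is a 1,3-dipolar cycloaddition of an azide to an alkene.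

Two bonds form: N5-C4 and N2-C6. C4-C6 drops to a single bond, and N5-N7 drops to a single bond. The product has a five-membered ring made of N5, N7, N2, C6 and C4, with the silyl group and the cyano-bearing methylene group on neighbouring ring atoms. At the saddle point, the reacting atoms form a ring of five atoms.

That saddle point and the minima on both sides were optimised at B3LYP-D3(BJ)/def2-SVP, in gas phase. Each other level is a single point on those optimised structures. That leaves three questions. How high is the barrier at the level of the optimisation? What does each single point give? And how far does each barrier stand from the first one?

Before we take the first question, we need the convention: unless something else is named, an energy here is an electronic energy at B3LYP-D3(BJ)/def2-SVP in the gas phase and a barrier is counted from the separated molecules. For this step, the calculation arrives at a barrier of 14.2 kcal/mol at B3LYP-D3(BJ)/def2-SVP in the gas phase, in electronic energy, above the separated molecules.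

Now the single points. The opening one yields a barrier of 21.6 kcal/mol at B3LYP/6-31G(d)//B3LYP-D3(BJ)/def2-SVP in the gas phase, in electronic energy, above the separated molecules. Keeping that basis set and changing to a second functional, we find a barrier of 16.4 kcal/mol at M06-2X/6-31G(d)//B3LYP-D3(BJ)/def2-SVP in the gas phase, in electronic energy, above the separated molecules. Keeping that functional and changing the basis set, the last single point comes to a barrier of 23.0 kcal/mol at M06-2X/def2-TZVP//B3LYP-D3(BJ)/def2-SVP in the gas phase, in electronic energy, above the separated molecules.

The two ends of the path get the same treatment. The level of the optimisation has a -23.3 kcal/mol reaction energy at B3LYP-D3(BJ)/def2-SVP in the gas phase, in electronic energy, between the separate, relaxed molecules of the two sides. The opening single point has a -17.0 kcal/mol reaction energy at B3LYP/6-31G(d)//B3LYP-D3(BJ)/def2-SVP in the gas phase, in electronic energy, between the separate, relaxed molecules of the two sides. Next in line stands a -30.9 kcal/mol reaction energy at M06-2X/6-31G(d)//B3LYP-D3(BJ)/def2-SVP in the gas phase, in electronic energy, between the separate, relaxed molecules of the two sides. The last entry is a -21.9 kcal/mol reaction energy at M06-2X/def2-TZVP//B3LYP-D3(BJ)/def2-SVP in the gas phase, in electronic energy, between the separate, relaxed molecules of the two sides.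

That brings us back to your question, and to the barriers, taken in the same order. Set against B3LYP-D3(BJ)/def2-SVP, B3LYP/6-31G(d)//B3LYP-D3(BJ)/def2-SVP raises the barrier, counted from the separated molecules, by 7.4 kcal/mol; both barriers are in electronic energy in the gas phase. For the second single point, set against B3LYP-D3(BJ)/def2-SVP, M06-2X/6-31G(d)//B3LYP-D3(BJ)/def2-SVP raises the barrier, counted from the separated molecules, by 2.2 kcal/mol; both barriers are in electronic energy in the gas phase. And for the last one, set against B3LYP-D3(BJ)/def2-SVP, M06-2X/def2-TZVP//B3LYP-D3(BJ)/def2-SVP raises the barrier, counted from the separated molecules, by 8.8 kcal/mol; both barriers are in electronic energy in the gas phase.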